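I look at the step as drawn: `CC[C@@H:3]1[CH:4]=[N:2][CH2:8]1>>CC/[CH:3]=[CH:4]/[N:2]=[CH2:8]`. The forecaster pictured the two electrons of C3-C8 spreading into the pi system. As drawn, from left to right, this step is a four-electron ring opening of a 1-azetine.

I read the drawing for myself now. The ring has four atoms: C3, C4, N2 and C8. C3 carries the ethyl group. C8 is a methylene. C4 and N2 share the double bond. On the right the ring is gone. C3-C8 breaks. C3-C4 rises to a double bond. N2-C8 rises to a double bond. C4-N2 drops to a single bond.

I go back to the forecaster. With four electrons in play, the two termini should twist in the same sense. What would set the height of the climb? The forecaster reasoned that opening a four-membered ring should pay back energy. It reasoned that stretching a sigma bond should cost energy while the new pi system stayed partly formed. The forecaster argued that the strong new carbon-nitrogen double bond should make the reorganisation cheaper than in an all-carbon ring. It expected the nitrogen lone pair to help the partly broken bond. The forecaster expected a strongly downhill step to pull the transition state toward the reactant side. It reasoned that twisting both termini would keep it near the middle of the path. The forecaster concluded that it could name a barrier and a C3-C8 distance at the transition state, and that the transition state would be central.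

Now I turn to the calculation. My opening question is the height of the climb. What follows is electronic energy at ωB97M-V/def2-TZVP on geometries from B3LYP-D3(BJ)/def2-SVP in the gas phase wherever nothing else is named, with each barrier counted from the minimum at the reactant end of the path. The barrier in electronic energy above the minimum at the reactant end of the path in the gas phase, always with the saddle point and the minima on both sides as optimised at B3LYP-D3(BJ)/def2-SVP, comes to 32.8 kcal/mol at B3LYP-D3(BJ)/def2-SVP, 35.4 kcal/mol at M06-2X/6-311+G(d,p), 34.4 kcal/mol at PBE0-D3(BJ)/def2-TZVP, 36.7 kcal/mol at ωB97X-D/6-311+G(d,p) and 35.6 kcal/mol at ωB97M-V/def2-TZVP. The blind forecast of 27.0 kcal/mol for the barrier in electronic energy above the minimum at the reactant end of the path at ωB97M-V/def2-TZVP//B3LYP-D3(BJ)/def2-SVP in the gas phase lies 8.6 kcal/mol under the calculated value.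

The balance of the whole step is a reaction energy in electronic energy between the minima at the two ends of the path at ωB97M-V/def2-TZVP//B3LYP-D3(BJ)/def2-SVP in the gas phase that comes to -2.9 kcal/mol. At this level and between these minima, the step is less downhill than the forecaster expected. Does the solvent shift the climb? Going from the gas phase to the SMD (solvation model based on density) continuum model of acetonitrile at B3LYP-D3(BJ)/def2-SVP, in electronic energy, moves the barrier, counted from the reactant at its lowest located minimum, by 1.0 kcal/mol, which counts as about the same. Then the other solvent: going from the gas phase to the SMD (solvation model based on density) continuum model of toluene at B3LYP-D3(BJ)/def2-SVP, in electronic energy, moves the barrier, counted from the reactant at its lowest located minimum, by 0.7 kcal/mol, which counts as about the same.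

Now the bond that has to go. C3-C8 is the one I watch. Along the path I read a C3-C8 distance of 1.56 Å at the reactant end of the path, then a C3-C8 distance of 2.10 Å at the transition state. On this distance, the forecast of 2.10 Å for C3-C8 is exactly the calculated value and counts as a hit. The structure at the top of the climb has a single imaginary frequency of 638i cm-1.

I need a yardstick for the bonds: the charges are IAO charges and the bond orders are of Wiberg's kind, in the IAO basis, at B3LYP-D3(BJ)/def2-SVP. The breaking bond shows C3-C8 with a bond order of 0.60 at the transition state, and C3-C8 has made 42% of its change in bond order. Three other bonds carry the change: C3-C4 with a bond order of 1.31, N2-C8 with a bond order of 1.34 and C4-N2 with a bond order of 1.60. For the ring carbon with the ethyl group I find C3 with a charge of -0.14 e at the reactant end of the path, then C3 with a charge of -0.17 e at the transition state. For the methylene carbon I find C8 with a charge of -0.13 e at the reactant end of the path, then C8 with a charge of -0.12 e at the transition state.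

One question stays: the look of the whole path. Along the path the bonds change in one stage. On position, the blind forecast that the transition state would be central holds: the saddle point is central.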